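Two methylene ends are the atoms that have to meet in `CC(=O)O[C:8](/[CH:9]=[CH:6]\[CH:5]=[CH:7]/[C:2](C)=[CH2:4])=[CH2:1]>>CC(=O)O/[C:8]1=[CH:9]/[CH:6]=[CH:5]\[CH:7]=[C:2](\C)[CH2:4][CH2:1]1`. C1 is the methylene end on C8, and C8 carries the acetoxy group through its single-bonded oxygen. C4 is the methylene end on C2, and C2 carries a methyl group. Between C8 and C2 lie four carbons, C9, C6, C5 and C7, each with one hydrogen. The two ends of the chain therefore differ in what stands next to them: an oxygen on one side, a methyl group on the other.

Which bonds have to change? C4-C1 forms, and it is the one new bond of the step. C8-C1, C6-C9, C7-C5 and C4-C2 drop to single bonds, and C9-C8, C5-C6 and C2-C7 rise to double bonds. The product has a ring of eight carbon atoms, with the acetoxy group and the methyl group still in place on it.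

How close are C4 and C1 at the saddle point? The optimised structure has C4-C1 at 2.34 Å at the transition state, and the ring has C4-C1 at 1.53 Å at the product end of the path.

Where between reactant and product does that structure lie? The bond orders are of Wiberg's kind, in the IAO basis and the charges are IAO charges, at B3LYP-D3(BJ)/def2-SVP. C4-C1 has made 25% of its change in bond order at the transition state, and the saddle point is early.

How does the rest of the chain stand at that moment? The new link appears as C4-C1 with a bond order of 0.29 at the transition state. The drawn double bonds at the two ends of the chain appear as C4-C2 with a bond order of 1.54 and C8-C1 with a bond order of 1.53. The inner drawn double bonds appear as C7-C5 with a bond order of 1.53 and C6-C9 with a bond order of 1.52. The drawn single bonds of the chain appear as C2-C7 with a bond order of 1.29 and C5-C6 with a bond order of 1.32, with C9-C8 with a bond order of 1.29 beside them.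

Does one methylene end hand electrons to the other as they meet? C4 carries -0.26 e on C4 at the reactant end of the path and -0.24 e on C4 at the transition state. C1 carries -0.29 e on C1 at the reactant end of the path and -0.28 e on C1 at the transition state.

How high is the saddle point?

The step drawn here, read from left to right, is an 8 pi electrocyclic ring closure of an octatetraene. The overall barrier would be counted from the lowest conformer of the tetraene; the reactant end of the computed path is a coiled form of the chain that lies above that conformer, so the small height over that end is not the overall barrier of the reaction. Here the level is B3LYP-D3(BJ)/def2-TZVP//B3LYP-D3(BJ)/def2-SVP in the gas phase, energies are told in free energy (harmonic, 1 atm) and a barrier is measured from the minimum at the reactant end of the path, save where something else is named. The height of the saddle point on this path comes out as a barrier of 3.4 kcal/mol at B3LYP-D3(BJ)/def2-TZVP//B3LYP-D3(BJ)/def2-SVP in the gas phase, in free energy (harmonic, 1 atm), above the minimum at the reactant end of the path.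

And where does the step end? The ring `CC(=O)O/C1=C/C=C\C=C(\C)CC1` closes the path with a -16.8 kcal/mol reaction energy at B3LYP-D3(BJ)/def2-TZVP//B3LYP-D3(BJ)/def2-SVP in the gas phase, in free energy (harmonic, 1 atm), between the minima at the two ends of the path.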